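How high is the barrier in `CC(C)C[C:2]1=[C:6](Cl)[CH2:4][S:9](=O)(=O)[CH2:3]1>>CC(C)C[C:2]([C:6](Cl)=[CH2:4])=[CH2:3].O=[S:9]=O`, and how much does that number depend on the level of theory?

Start with the bonds. C4-S9 and C3-S9 break, and both belong to the sulfur atom S9, which leaves with its two oxygens as sulfur dioxide. C4-C6 rises to a double bond, C2-C3 rises to a double bond, and C6-C2 drops to a single bond. Look at the drawing and you can follow this round the ring. The five-membered ring of the reactant holds C2, C6, C4, S9 and C3, with the chlorine on C6 and a branched alkyl chain on C2. With both bonds to S9 broken, the ring is open, and the four carbons C3, C2, C6 and C4 form a chain with a double bond at each end.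

As drawn, from left to right, this step is a cheletropic loss of sulfur dioxide from a 3-sulfolene to a diene.

A barrier always belongs to some level, so we must say which one. The saddle point and the minima on both sides were optimised at B3LYP-D3(BJ)/def2-SVP, and every other level in this answer is a single point on those geometries. Two questions are open. How high does the saddle point stand above the reactant? And how far does that figure differ from level to level?

Barriers are counted from the reactant at its lowest located minimum; unless something else is named they are given in electronic energy, in the gas phase, at B3LYP-D3(BJ)/def2-SVP. For this step the calculation gives a barrier of 22.5 kcal/mol in electronic energy above the reactant at its lowest located minimum at B3LYP-D3(BJ)/def2-SVP in the gas phase. On the other side of the saddle point, with the diene and sulfur dioxide as products, stands a reaction energy in electronic energy between the separate, relaxed molecules of the two sides at B3LYP-D3(BJ)/def2-SVP in the gas phase that comes to 10.8 kcal/mol.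

Keeping the basis set, the next level on those geometries yields a barrier of 21.5 kcal/mol in electronic energy above the reactant at its lowest located minimum at B3LYP/def2-SVP//B3LYP-D3(BJ)/def2-SVP in the gas phase. For the products it has a reaction energy in electronic energy between the separate, relaxed molecules of the two sides at B3LYP/def2-SVP//B3LYP-D3(BJ)/def2-SVP in the gas phase that comes to 3.3 kcal/mol.

What does another functional give on that basis set? The answer is a barrier of 31.4 kcal/mol in electronic energy above the reactant at its lowest located minimum at ωB97X-D/def2-SVP//B3LYP-D3(BJ)/def2-SVP in the gas phase. Set against B3LYP-D3(BJ)/def2-SVP, ωB97X-D/def2-SVP//B3LYP-D3(BJ)/def2-SVP raises the barrier, counted from the reactant at its lowest located minimum, by 8.9 kcal/mol, both in electronic energy in the gas phase. Its figure for the products is a reaction energy in electronic energy between the separate, relaxed molecules of the two sides at ωB97X-D/def2-SVP//B3LYP-D3(BJ)/def2-SVP in the gas phase that comes to 14.9 kcal/mol.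

And the same functional on the second basis set? On those geometries this level yields a barrier of 35.9 kcal/mol in electronic energy above the reactant at its lowest located minimum at ωB97X-D/def2-TZVP//B3LYP-D3(BJ)/def2-SVP in the gas phase. Set against B3LYP-D3(BJ)/def2-SVP, ωB97X-D/def2-TZVP//B3LYP-D3(BJ)/def2-SVP raises the barrier, counted from the reactant at its lowest located minimum, by 13.4 kcal/mol, both in electronic energy in the gas phase. The products stand at a reaction energy in electronic energy between the separate, relaxed molecules of the two sides at ωB97X-D/def2-TZVP//B3LYP-D3(BJ)/def2-SVP in the gas phase that comes to 19.3 kcal/mol.

One level remains, a third functional on that second basis set, and with it comes a barrier of 34.3 kcal/mol in electronic energy above the reactant at its lowest located minimum at PBE0-D3(BJ)/def2-TZVP//B3LYP-D3(BJ)/def2-SVP in the gas phase. For the products it has a reaction energy in electronic energy between the separate, relaxed molecules of the two sides at PBE0-D3(BJ)/def2-TZVP//B3LYP-D3(BJ)/def2-SVP in the gas phase that comes to 27.0 kcal/mol. Set against B3LYP-D3(BJ)/def2-SVP, PBE0-D3(BJ)/def2-TZVP//B3LYP-D3(BJ)/def2-SVP raises the barrier, counted from the reactant at its lowest located minimum, by 11.8 kcal/mol, both in electronic energy in the gas phase.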